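Start from the drawing. In the nitrile imine `c1ccc([N-:8][N+:5]#[CH:7])cc1` the phenyl ring sits on N8, N5 is the middle atom, and C7 at the other end carries one hydrogen. In the alkyne `OC[C:9]#[CH:3]` C3 is the bare terminal carbon with its hydrogen, and C9 carries the hydroxymethyl group. Each end of the nitrile imine has to meet one end of the triple bond, and there are two ways to pair them.

The substituted carbon at nitrogen path is `c1ccc([N-:8][N+:5]#[CH:7])cc1.OC[C:9]#[CH:3]>>OC[c:9]1[n:8](-c2ccccc2)[n:5][cH:7][cH:3]1`. Here C7-C3 forms and N8-C9 forms, which gives `OCc1ccnn1-c1ccccc1`, with the hydroxymethyl group on the ring carbon next to the phenyl-bearing nitrogen. The substituted carbon at carbon path is `c1ccc([N-:8][N+:5]#[CH:7])cc1.OC[C:9]#[CH:3]>>OC[c:9]1[cH:7][n:5][n:8](-c2ccccc2)[cH:3]1`. Here C7-C9 forms and N8-C3 forms, which gives `OC[c:9]1[cH:7][n:5][n:8](-c2ccccc2)[cH:3]1`, with C3 standing between the phenyl-bearing nitrogen and the carbon with the hydroxymethyl group. Either way a five-membered ring closes.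

The forecaster reasoned that the filled orbital of the alkyne would feed the carbon end of the nitrile imine. It reasoned that this orbital would sit heavily on the unsubstituted carbon, and that the contact of C7 with C3 would be the strongest forming one. The forecaster thought that the other pairing would mismatch the orbital amplitudes. It thought that the hydroxymethyl group beside the phenyl ring would cost the nitrogen path something, but it judged that the group would rotate away. The forecaster expected that the substituted carbon at nitrogen path would have the lower barrier, and it guessed a figure for the gap.

Unless something else is named, an energy here is an electronic energy at ωB97M-V/def2-TZVP on geometries from B3LYP-D3(BJ)/def2-SVP in the gas phase and a barrier is counted from the separated molecules. On the two barriers: the blind forecast that the substituted carbon at nitrogen path would have the lower barrier holds: the barrier in electronic energy above the separated molecules at ωB97M-V/def2-TZVP//B3LYP-D3(BJ)/def2-SVP in the gas phase on the substituted carbon at carbon path, 7.9 kcal/mol, is higher than that on the substituted carbon at nitrogen path, 4.2 kcal/mol. As for the gap, the blind forecast of 1.5 kcal/mol for the gap by which the substituted carbon at nitrogen path would lie below the other, both barriers taken in electronic energy above the separated molecules at ωB97M-V/def2-TZVP//B3LYP-D3(BJ)/def2-SVP in the gas phase, came out 2.2 kcal/mol too small. The substituted carbon at nitrogen path is favoured over the substituted carbon at carbon path, of the paths computed, and the barrier in electronic energy above the separated molecules at ωB97M-V/def2-TZVP//B3LYP-D3(BJ)/def2-SVP in the gas phase of the substituted carbon at carbon path lies 3.7 kcal/mol above that of the substituted carbon at nitrogen path. Beside that, the barrier in electronic energy above the separated molecules at B3LYP-D3(BJ)/def2-SVP in the gas phase on the substituted carbon at nitrogen path, -3.0 kcal/mol, is lower than that on the substituted carbon at carbon path, 4.6 kcal/mol. For the two products, the reaction energy in electronic energy between the separate, relaxed molecules of the two sides at ωB97M-V/def2-TZVP//B3LYP-D3(BJ)/def2-SVP in the gas phase on the substituted carbon at carbon path, -110.6 kcal/mol, is higher than that on the substituted carbon at nitrogen path, -112.1 kcal/mol.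

Now the transition states themselves. The bond orders are of Wiberg's kind, in the IAO basis and the charges are IAO charges, at B3LYP-D3(BJ)/def2-SVP. The transition state is early in both paths. For the forming bonds, the mean share of their change in bond order that the two forming bonds have made at the transition state of the substituted carbon at nitrogen path, 15%, and that at the transition state of the substituted carbon at carbon path, 16%, are about the same. On the balance between the two new bonds, the synchronicity at the transition state of the substituted carbon at carbon path, 0.90, is larger than that at the transition state of the substituted carbon at nitrogen path, 0.67. Taking the bonds singly, C7-C9 and N8-C3 are about equally far along at the transition state of the substituted carbon at carbon path.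

That leaves the charges. The calculation has the alkyne carbons at -0.23 e on C3 at the transition state of the substituted carbon at nitrogen path and -0.02 e on C9. On the other path the same two atoms carry -0.21 e on C3 at the transition state of the substituted carbon at carbon path and -0.07 e on C9. The phenyl-bearing nitrogen comes next: the charge on N8 at the transition state of the substituted carbon at nitrogen path, -0.22 e, is more negative than that at the transition state of the substituted carbon at carbon path, -0.18 e. The carbon end of the nitrile imine remains: the charge on C7 at the transition state of the substituted carbon at nitrogen path, -0.09 e, is more positive than that at the transition state of the substituted carbon at carbon path, -0.14 e. Does the charge on C7 at the transition state go along with the barrier here?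

In this pair the lower barrier in electronic energy above the separated molecules at ωB97M-V/def2-TZVP//B3LYP-D3(BJ)/def2-SVP in the gas phase goes with the less negative charge on C7 at the transition state.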